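`C[C:10]#[CH:2].N[C:7](=O)[O:8]O>>C/[C:10](=[CH:2]/[C:7](N)=O)[O:8]O` is the first reaction, and `N[CH:9]=O.N/[CH:5]=[CH:1]\O>>N[C:9](=O)[C@@H:1](O)[CH2:5]N` is the second reaction. Whose barrier is the higher, that of propyne adding across the carbon-oxygen bond of an amide with a hydroperoxy group on its carbonyl carbon, or that of formamide adding its carbon-hydrogen bond across the double bond of an amino enol, and is the order the same in electronic energy and in free energy?

I start with the first reaction and name what is on the page. The alkyne is propyne. Its triple bond runs between C10 and C2. C10 carries the methyl group. C2 is the terminal carbon and carries one hydrogen. Beside it stands a carbonyl compound. Its carbonyl carbon is C7. C7 bears an amino group, the carbonyl oxygen and O8. O8 leads on to a terminal hydroxyl oxygen, and that pair of oxygens is the hydroperoxy group.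

Now I count the changes on the drawing. C7-O8 breaks. C2-C7 forms. C10-O8 forms. C10-C2 drops to a double bond. That is two bonds formed and one broken. So the carbonyl carbon and the hydroperoxy group part company, and each goes to one end of the triple bond. C7 lands on the terminal carbon C2. O8 lands on C10, the carbon with the methyl group. At the transition state the reacting atoms C10, C2, C7 and O8 form a ring of four atoms. I check the product. C10 bears the methyl and the hydroperoxy group. C2 bears a hydrogen and the amide carbon C7. The oxygen-oxygen bond comes through untouched, and so do the amino group and the carbonyl oxygen. What is new is an alkene with an amide on one end and a hydroperoxy group on the other.

Now the second reaction. One species is formamide. Its carbonyl carbon is C9. C9 bears an amino group, the carbonyl oxygen and H9. The other species is an enol. Its double bond runs between C5 and C1. C5 carries an amino group, C1 a hydroxyl group, and each carries one hydrogen. As drawn, the amino and hydroxyl groups stand on the same side of the double bond.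

Same count again. C9-H9 breaks. H9-C5 forms. C9-C1 forms. C1-C5 drops to a single bond. The tally is two formed and one broken. H9 goes to C5, the carbon with the amino group. C9 goes to C1, the carbon with the hydroxyl group. At the transition state C9, H9, C5 and C1 form a ring of four atoms. In the product C5 is a methylene carbon that keeps its amino group. C1 bears the hydroxyl group, one hydrogen and the amide carbon C9. C1 is a stereocentre, drawn with one configuration. The alkene is gone.

I lay the drawings next to each other. In both, a carbonyl carbon with an amino group gives up one bond and takes a new bond to carbon. In both, a carbon-carbon multiple bond takes up the pieces at its two ends. Both products carry an amide group with an unsubstituted nitrogen. The differences are plain too. The bond given up runs to oxygen in the propyne drawing and to hydrogen in the formamide drawing. A triple bond ends as a double bond in one, a double bond ends as a single bond in the other. Propyne is a bare hydrocarbon, while the enol has an amino and a hydroxyl group on its alkene carbons. A peroxide link appears in one drawing alone, a stereocentre in the other alone. With the drawings side by side, one or more of the bonds that form or break in the second reaction end at a hydrogen atom, in the first reaction none does; both start from two molecules and end as one; the two are paired because their electronic barriers lie within 5.0 kcal/mol, their heavy atoms within three, they share no molecule and are not of one class.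

The level is ωB97M-V/def2-TZVP on geometries from B3LYP-D3(BJ)/def2-SVP in the gas phase throughout; each barrier is counted from the separated molecules. Zero-point and thermal terms come from a frequency calculation at B3LYP-D3(BJ)/def2-SVP, at 298.15 K. The barrier of the first reaction, kind by kind, in kcal/mol: 53.6 (electronic energy), 53.7 (with zero-point energy), 53.0 (enthalpy), 65.1 (free energy, harmonic, 1 atm), 63.4 (free energy, low modes after Grimme, 1 M). The barrier of the second reaction, kind by kind, in kcal/mol: 50.0 (electronic energy), 50.0 (with zero-point energy), 48.7 (enthalpy), 62.7 (free energy, harmonic, 1 atm), 60.9 (free energy, low modes after Grimme, 1 M). Moving the standard state from 1 atm to 1 M lowers both free-energy barriers by 1.9 kcal/mol at 298.15 K (RT ln 24.46): in each reaction two molecules become one saddle point. The low modes' treatment after Grimme moves the first reaction's barrier by +0.2 and the second's by +0.1 kcal/mol in the last step, apart from the standard state. The first reaction's barrier is the higher in both: by 3.6 kcal/mol in electronic energy and by 2.5 kcal/mol in free energy (low modes after Grimme, 1 M), a gap narrower by 1.1 kcal/mol. Step by step, the first reaction's barrier less the second's changes by +0.1 with zero-point energy, by +0.6 on the way to enthalpy, by -1.9 on the way to free energy and by +0.1 kcal/mol in the last step; a plus raises the first reaction's barrier against the second's. The largest of the four parts is that of the step to free energy; in 42 of every 100 pairs of this kind (a hydrogen at the changing bonds in one reaction alone; both from two molecules to one) chosen as this one is, computed alike, in which one step leads at all, the same step leads; the step to free energy and the step to enthalpy pull against each other. Going from enthalpy to free energy (harmonic, 1 atm) moves the second reaction's barrier by +14.0 and the first reaction's by +12.1 kcal/mol: the second reaction's step is the higher by 1.9 kcal/mol. The first reaction: translation +10.7, rotation +4.6, vibrations -3.2 kcal/mol: together the step of +12.1 kcal/mol from enthalpy to free energy (harmonic, 1 atm). Of the second reaction's step of +14.0 kcal/mol from enthalpy to free energy (harmonic, 1 atm), translation gives +10.7, rotation +5.2, the vibrations -1.9 kcal/mol. 1.3 kcal/mol from the vibrations and, the same way, 0.6 kcal/mol from the motion of whole molecules (translation and rotation) make up the gap between the two steps; in 17 of 100 pairs of this kind in which this step leads the larger of the two differences comes from the vibrations. This pair's two zero-point steps are about the same; in 67 of 100 pairs of this kind the zero-point step is the lower where a hydrogen is among the atoms whose bonds form or break; this share is counted over all pairs of the kind, and asks only which zero-point step is the lower.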